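`F[C:9]1=[CH:10][CH2:3][CH2:13][CH:8]=[CH:7]1.CN1C(=O)[CH:5]=[CH:4]C1=O`

Four bonds to hydrogen have to be made or broken here, H3-C5, H13-C4, H3-C3 and C13-H13, and you read them off the reaction as drawn: `F[C:9]1=[CH:10][CH2:3][CH2:13][CH:8]=[CH:7]1.CN1C(=O)[CH:5]=[CH:4]C1=O>>F[c:9]1[cH:10][cH:3][cH:13][cH:8][cH:7]1.CN1C(=O)[CH2:5][CH2:4]C1=O`. The step drawn here, read from left to right, is a transfer of two hydrogens from a dihydroarene to an alkene, drawn as one step.

What are you looking at on the left? The dihydroarene `F[C:9]1=[CH:10][CH2:3][CH2:13][CH:8]=[CH:7]1` is a six-membered carbon ring with two double bonds, C9-C10 and C8-C7, joined through the single bond C7-C9. Fluorine sits on C9, and C10, C7 and C8 each bear one hydrogen. C3 and C13 are the two neighbouring methylene carbons of that ring, and H3 and H13 are one hydrogen from each of them. The alkene `CN1C(=O)[CH:5]=[CH:4]C1=O` is a five-membered ring: a nitrogen with a methyl group, two carbonyl groups on that nitrogen, and between the carbonyl carbons the double bond C5-C4, each end of it bearing one hydrogen.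

Which hydrogen goes where? H3 leaves C3 and lands on C5, so H3-C3 breaks and H3-C5 forms. H13 leaves C13 and lands on C4, so C13-H13 breaks and H13-C4 forms. Neither hydrogen crosses to the other's partner atom, and C3 and C13 lie next to each other, as do C5 and C4.

What is new on the right? C5-C4 drops to a single bond, and C5 and C4 are now methylene carbons of a saturated five-membered ring. The six-membered ring is now a benzene ring, fluorobenzene, with one hydrogen on each of C3 and C13 and fluorine still on C9.

Counted from the separated molecules: electronic energies, gas phase, geometries from B3LYP-D3(BJ)/def2-SVP throughout. From B3LYP-D3(BJ)/def2-SVP to ωB97M-V/def2-TZVP this step's barrier goes from 14.8 kcal/mol to 26.8 kcal/mol: by +12.0 kcal/mol. The class's own record, 33 steps computed alike: a median move of +11.4 kcal/mol, eight of ten from +10.8 kcal/mol to +11.9 kcal/mol: this step lies over the upper end of that span. What to allow for on a next step of this class computed alike: 0.6 kcal/mol around the barrier at B3LYP-D3(BJ)/def2-SVP with the class's median added, as in eight of ten or more of these steps. On this step itself 14.8 kcal/mol with the median added gives 26.2 kcal/mol, 0.6 kcal/mol from the 26.8 kcal/mol at ωB97M-V/def2-TZVP: within that allowance; the allowance is the longer of the span's two sides, so a step beyond the span's nearer end can still lie within the allowance; taken as it is, the barrier at B3LYP-D3(BJ)/def2-SVP misses that at ωB97M-V/def2-TZVP by 12.0 kcal/mol; this step is itself among the 33 steps counted.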